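Bonds to make and break in `C[C:3](=O)[O:9]/[CH:7]=[CH:4]\[C:6](c1ccccc1)=[O:8]>>C[C:3](=O)[O:8]/[C:6](c1ccccc1)=[CH:4]\[CH:7]=[O:9]`: O8-C3 forms, O9-C3 breaks. The step drawn here, read from left to right, is a 1,5-shift of an acyl group between the two oxygens of an enol ester of a 1,3-dicarbonyl compound.

Reactant, read from the acyl end. C3 is the carbonyl carbon of an acetyl group: it bears a methyl group, a carbonyl oxygen that carries no label, and O9. O9 is the single-bonded ester oxygen and links C3 to C7. C7 has one hydrogen and a double bond to C4, which also has one hydrogen. C4 is bonded to C6, a ketone carbon that bears a phenyl group and has O8 as its carbonyl oxygen. So the two labelled oxygens stand at the two ends of the three-carbon chain C7, C4, C6: O9 on C7 holds the acetyl group, and O8 on C6 holds nothing further. As drawn, O9 and C6 are on the same side of the double bond.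

Besides O8-C3 and O9-C3, four bonds in that chain change. C6-C4 rises to a double bond and C4-C7 drops to a single bond. C7-O9 rises to a double bond and O8-C6 drops to a single bond. C3 keeps its methyl group and its unlabelled carbonyl oxygen throughout, and the phenyl group stays on C6.

Product, `C[C:3](=O)[O:8]/[C:6](=[CH:4]\[CH:7]=[O:9])c1ccccc1`: O8 is now the ester oxygen bound to C3, C6 bears O8 and the phenyl group, and C7 is an aldehyde carbon with O9 as its carbonyl oxygen. As drawn, O8 and C7 are on the same side of the new double bond.

Both barriers count from the reactant at its lowest located minimum, at B3LYP-D3(BJ)/def2-SVP in the gas phase, with geometries and harmonic frequencies of that level; in this class one molecule passes through the saddle point. Zero-point energy is what a molecule's vibrations keep at absolute zero; a barrier takes in its change from starting point to saddle point. The barrier goes from 13.1 kcal/mol in electronic energy to 12.5 kcal/mol with zero-point energy: by -0.6 kcal/mol. Over 213 counted reactions of the class: a median of -0.5 kcal/mol, -0.9 kcal/mol to -0.3 kcal/mol for four in five. For a further reaction of the class: its electronic barrier less 0.5 kcal/mol, margin 0.4 kcal/mol: enough in at least four of five counted reactions. Here: 13.1 kcal/mol less 0.5 kcal/mol leaves 12.6 kcal/mol, against 12.5 kcal/mol computed: 0.1 kcal/mol apart, inside the margin.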